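In `C[SiH:5](C)[C:4](c1c(F)c(F)c(F)c(F)c1F)=[O:8]>>C[SiH:5](C)[O:8][C:4]c1c(F)c(F)c(F)c(F)c1F` the bond to be made is Si5-O8 and the bond to be broken is Si5-C4. The step drawn here, read from left to right, is a 1,2-shift of silicon from carbon to oxygen in an acylsilane. One molecule stands on each side of the arrow, and the two structures are isomers with no formal charge on any atom. In the reactant, `C[SiH:5](C)[C:4](=[O:8])c1c(F)c(F)c(F)c(F)c1F`, the silicon Si5 carries four single bonds: two to methyl groups, one to a hydrogen atom and one to the carbonyl carbon C4. C4 has three neighbours: Si5, the oxygen O8 through a double bond, and one carbon of a six-membered carbon ring. Each of the other five ring carbons bears a fluorine atom, which makes the ring a pentafluorophenyl group. O8 is bound to C4 alone. Si5 and O8 are both neighbours of C4, and the silicon crosses from one to the other. In the product, `C[SiH:5](C)[O:8][C:4]c1c(F)c(F)c(F)c(F)c1F`, the new bond joins Si5 to O8, and O8 now bears two single bonds, one to silicon and one to carbon. C4-O8 drops to a single bond. C4 now bears just two bonds, one to O8 and one to the ring, and nothing takes the place of the silicon there: as drawn, C4 is a neutral divalent carbon, a carbene centre. On geometries from B3LYP-D3(BJ)/def2-SVP throughout: electronic energies in the gas phase, with barriers from the reactant at its lowest located minimum. At B3LYP-D3(BJ)/def2-SVP this step's barrier is 36.8 kcal/mol, at B3LYP-D3(BJ)/def2-TZVP 33.0 kcal/mol: a move by -3.8 kcal/mol. The 87 steps of its class computed alike show -3.6 kcal/mol in the median for that change, eight of ten between -4.1 kcal/mol and -3.2 kcal/mol: this step lies inside that span. What carries over to a next step computed alike is the barrier at B3LYP-D3(BJ)/def2-SVP plus the class's median, with an allowance of 0.5 kcal/mol, as an estimate of the barrier at B3LYP-D3(BJ)/def2-TZVP: eight of ten or more of the counted steps lay inside. With nothing added this step's barriers at B3LYP-D3(BJ)/def2-SVP and at B3LYP-D3(BJ)/def2-TZVP lie 3.8 kcal/mol apart; once the median is added the distance is 0.2 kcal/mol (the sum: 33.2 kcal/mol): within the allowance. This step does not belong to the 87 steps counted.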